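Two ketenes meet in this step: `COC=[C:6]=[O:2].C[C:9](Cl)=[C:7]=O>>CO/C=[C:6]1/[O:2][C:7](=O)[C@:9]1(C)Cl`. Start with what sits on the reacting atoms. In `COC=[C:6]=[O:2]`, C6 is the central ketene carbon, doubly bonded to O2 on one side and to a second carbon on the other. That neighbouring carbon carries one hydrogen and a methoxy group, which puts the methoxy oxygen two bonds from C6. In `C[C:9](Cl)=[C:7]=O`, C7 is the central ketene carbon, doubly bonded to its own oxygen and to C9. C9 carries a methyl group and a chlorine directly. The groups of this ketene stand right on a reacting atom, and the methoxy group of the other stands one carbon away from one.

Each ketene brings a pair of reacting atoms joined by a double bond: C6 and O2 from the methoxy ketene, C9 and C7 from the chloro ketene. The pairs link crosswise, C9 to C6 and C7 to O2. The product as drawn holds a four-membered ring of three carbons and one oxygen. The oxygen in that ring and the carbonyl group beside it make a ring ester. C7 keeps its own oxygen as that carbonyl group. C6 keeps its double bond to the carbon bearing the methoxy group, and this double bond stands outside the ring. C9 ends up holding four different groups: the methyl group, the chlorine, C6 and C7. It is drawn as a stereocentre with one configuration, and the outer double bond is drawn with one geometry as well.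

What does it take to reach the saddle point of this step? No structure was relaxed in a solvent: each number there rests on single points at the gas-phase geometries and is set against the gas phase; energies are electronic, at B3LYP-D3(BJ)/def2-SVP, the barrier counted from the complex of the two partners; 0.5 kcal/mol or less counts as about the same. The calculation gives a barrier of 18.3 kcal/mol in the gas phase. The conductor-like model lowers the barrier by 2.6 kcal/mol in acetonitrile and lowers it by 1.4 kcal/mol in toluene. SMD lowers the barrier by 2.4 kcal/mol in acetonitrile and lowers it by 1.2 kcal/mol in toluene. The conductor-like model and SMD lie within 0.5 kcal/mol of each other in the barrier, for each solvent. By charge is meant the IAO charge. The labelled atoms are C6, the central carbon of the methoxy ketene, O2, its oxygen, C7, the central carbon of the chloro ketene, and C9, the carbon bearing the methyl group and the chlorine; C9-C6 forms, C7-O2 forms, C9-C7 drops to a single bond and C6-O2 drops to a single bond. At the transition state the labelled atoms bear about as much charge, signs aside, as at the reactant end of the path. In every 100 steps computed alike whose labelled atoms bear about as much charge, signs aside, at the transition state, acetonitrile in the conductor-like model lowers the barrier in 51, raises it in 16 and leaves it about the same in 33: this step belongs to the 51 with the lower barrier; in SMD acetonitrile lowers this step's barrier.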